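Which bonds change in the step `[N-:7]=[N+:5]=[O:8].CC[C:2](C(=O)OC)=[CH2:9]>>CC[C@:2]1(C(=O)OC)[O:8][N:5]=[N:7][CH2:9]1`, and where does its barrier stand among the steps of its class? O8-C2 and N7-C9 have to be made, while O8-N5 drops to a single bond, and C2-C9 drops to a single bond. The step drawn here, read from left to right, is a 1,3-dipolar cycloaddition of nitrous oxide to an alkene. Nitrous oxide, `[N-:7]=[N+:5]=[O:8]`, is a chain of three atoms: terminal N7 carries the formal negative charge, central N5 carries the formal positive charge, and O8 stands at the other end. The alkene is `CC[C:2](C(=O)OC)=[CH2:9]`, whose C2 bears an ethyl group and a methyl ester group, while C9 is a methylene end. O8 bonds to the substituted carbon C2, and N7 bonds to the methylene end C9. The product `CC[C@:2]1(C(=O)OC)[O:8][N:5]=[N:7][CH2:9]1` is a five-membered ring of C2, O8, N5, N7 and C9 with no formal charges. C2 is now a stereocentre bearing O8, C9, the ethyl group and the ester group, and C9 is a ring methylene bonded to N7.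

Both barriers are electronic energies in the gas phase, counted from the separated molecules, on geometries from B3LYP-D3(BJ)/def2-SVP. From B3LYP/def2-SVP to B3LYP-D3(BJ)/def2-SVP this step's barrier goes from 27.3 kcal/mol to 22.1 kcal/mol: by -5.2 kcal/mol. For that change the class's median is -5.6 kcal/mol over 284 steps computed alike; eight of ten lie between -6.5 kcal/mol and -4.7 kcal/mol; this step lies inside that span. The B3LYP-D3(BJ)/def2-SVP barrier of a next step computed alike is estimated from its B3LYP/def2-SVP barrier by adding the class's median, and 0.9 kcal/mol is the allowance: it held in eight of ten or more of these steps. If nothing is added, this step's barrier at B3LYP/def2-SVP is 5.2 kcal/mol off the one at B3LYP-D3(BJ)/def2-SVP; after the median is added the sum, 21.7 kcal/mol, stands 0.4 kcal/mol away, within the allowance. This step is itself among the 284 steps counted.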